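Let us start from what is drawn. The hydroxy member is `C/[N:4]=[C:3](\O)[C:7](C)=[CH2:2]`, the methyl member is `C/[N:4]=[C:3](\C)[C:7](C)=[CH2:2]`. In both we have a chain of four reacting atoms, C2, C7, C3 and N4, with a methyl group on C7 and another on N4. The one position that varies is C3, which is itself a reacting atom and is bonded directly to N4. The bond C2-N4 forms, and a four-membered ring results, as in `C[C:7]1=[C:3](O)[N:4](C)[CH2:2]1` and `C[C:7]1=[C:3](C)[N:4](C)[CH2:2]1`. In the drawing, C7-C2 drops to a single bond, C3-N4 drops to a single bond, and C3-C7 rises to a double bond.

Before any number goes on the board, we retell what a forecaster made of the structures alone. The forecaster reasoned that a hydroxy group on C3 would push its lone pair into the carbon-nitrogen double bond of the reactant. It reasoned that this help would fade on the way to the transition state, where that double bond should be going. The forecaster expected the hydroxy group to stabilise the reactant beyond what it does for the transition state. The methyl group, the forecaster thought, would treat both alike. The forecaster therefore expected the methyl member to have the lower barrier.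

A word on conventions: what follows is electronic energy at ωB97M-V/def2-TZVP on geometries from B3LYP-D3(BJ)/def2-SVP in the gas phase wherever nothing else is named, with each barrier counted from the minimum at the reactant end of the path. On the question of which member it is, the blind forecast that the methyl member would have the lower barrier holds: the barrier in electronic energy above the minimum at the reactant end of the path at ωB97M-V/def2-TZVP//B3LYP-D3(BJ)/def2-SVP in the gas phase for the hydroxy member, 51.6 kcal/mol, is higher than that for the methyl member, 45.0 kcal/mol. For the size of the difference, the blind forecast of 2.5 kcal/mol for the gap by which the methyl member would lie below the other, both barriers taken in electronic energy above the minimum at the reactant end of the path at ωB97M-V/def2-TZVP//B3LYP-D3(BJ)/def2-SVP in the gas phase, came out 4.1 kcal/mol too small. Stated from one member to the other, the barrier in electronic energy above the minimum at the reactant end of the path at ωB97M-V/def2-TZVP//B3LYP-D3(BJ)/def2-SVP in the gas phase of the hydroxy member lies 6.6 kcal/mol above that of the methyl member.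

Now we look at the two transition states; in each the reacting atoms form a ring of four atoms. For the terms we use, by bond order is meant the Wiberg bond order in the IAO basis, by charge the IAO charge, at B3LYP-D3(BJ)/def2-SVP. The bond we ask about is C2-N4, and the calculation finds that the share of its change in bond order that C2-N4 has made at the transition state of the methyl member, 56%, and that at the transition state of the hydroxy member, 57%, are about the same. On position along the path, the transition state is central in both members. Where the step ends comes next: the reaction energy in electronic energy between the minima at the two ends of the path at ωB97M-V/def2-TZVP//B3LYP-D3(BJ)/def2-SVP in the gas phase for the hydroxy member, 21.1 kcal/mol, is higher than that for the methyl member, 11.5 kcal/mol. Then the charges on the two atoms that join. At the carbon end, the charge on C2 at the transition state of the methyl member, -0.15 e, is more negative than that at the transition state of the hydroxy member, -0.12 e. At the nitrogen end, next to the varied group, the charge on N4 at the transition state of the hydroxy member, -0.31 e, is more negative than that at the transition state of the methyl member, -0.26 e. Which charge on N4 goes with which barrier in this pair? In this pair the lower barrier in electronic energy above the minimum at the reactant end of the path at ωB97M-V/def2-TZVP//B3LYP-D3(BJ)/def2-SVP in the gas phase goes with the less negative charge on N4 at the transition state.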